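`C[CH:2]=[N+:6]=[N-:8].CC[C:4](C)=[CH2:5]`

The reacting atoms make a ring of five: C2, N6, N8, C5, C4, and back to C2. Two molecules supply them. One is diazoethane, `C[CH:2]=[N+:6]=[N-:8]`. C2 is its diazo carbon, carrying one methyl group and one hydrogen; N6 is the central nitrogen, with the formal plus charge; N8 is the terminal nitrogen, with the formal minus charge. The other is the alkene `CC[C:4](C)=[CH2:5]`. C5 is its methylene end, with two hydrogens, and C4 is its substituted end, carrying a methyl group and an ethyl group and no hydrogen.

Whole reaction, for reference: `C[CH:2]=[N+:6]=[N-:8].CC[C:4](C)=[CH2:5]>>CC[C@:4]1(C)[C@@H:2](C)[N:6]=[N:8][CH2:5]1`.

Now what happens at those atoms. C2-C4 forms and N8-C5 forms, both in the same step. C2-N6 drops to a single bond, and C4-C5 drops to a single bond. N6-N8 is drawn double on both sides of the arrow. The product carries no formal charges.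

Bookkeeping for the product, `CC[C@:4]1(C)[C@@H:2](C)[N:6]=[N:8][CH2:5]1`: it is a ring of five atoms, three carbons and two neighbouring nitrogens joined by a double bond. The former diazo carbon C2 is now a ring carbon between N6 and C4, and it still has its methyl group and its hydrogen. C4 is now a ring carbon bonded to four carbons: C2, C5, the methyl group and the ethyl group, both of which stay on it. C5 is the ring methylene between C4 and N8, with its two hydrogens. The product is drawn with a defined configuration at C2 and at C4.

As drawn, this reaction is a 1,3-dipolar cycloaddition of a diazo compound to an alkene; a card of that class is counted over 55 such reactions that we have computed ourselves, each with a path that joins its two ends; all of them are computed here along the path that bonds the substituted carbon of the alkene to the carbon end of the dipole, pair a diazo compound with a 1,1-disubstituted alkene, and vary in the group on the diazo carbon and in the second group on the carbon that bears a methyl group. The level is ωB97M-V/def2-TZVP//B3LYP-D3(BJ)/def2-SVP in the gas phase, the energies are electronic, and a barrier counts from the separated molecules. Eight of ten barriers of the card lie between 13.5 kcal/mol and 24.3 kcal/mol; the median is 18.8 kcal/mol. As an estimate for a member left out, the median of the others has a mean absolute error of 3.3 kcal/mol; for 47% of the members it lies within two kcal/mol. Made without this reaction, the estimate is 19.0 kcal/mol. Computed for this reaction itself, the barrier is 18.3 kcal/mol. This barrier lies inside the span in which eight of ten of the card's barriers lie. At 0.7 kcal/mol too high, the estimate's miss is smaller than the card's mean error of 3.3 kcal/mol. At the saddle point, C2-C4: between 2.23 Å and 2.31 Å in eight of ten of the card's reactions, 2.27 Å by the card's estimate, 2.29 Å in the calculation; N8-C5: between 2.04 Å and 2.27 Å in eight of ten of the card's reactions, 2.12 Å by the card's estimate, 2.24 Å in the calculation. The saddle point is early, judged by how far the bond changes have come.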